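A: Here is the step. `[Pd+:6](<-[OH:3][B-:1]([c:2]1ccc(F)cc1)(O)O)(<-[P:4](C(C)(C)C)(C(C)(C)C)c1ccccc1-c1ccccc1)[c:5]1c(-c2ccc(cc2)F)csc1SC>>[Pd:6]([c:2]1ccc(cc1)F)(<-[P:4](C(C)(C)C)(C(C)(C)C)c1c(-c2ccccc2)cccc1)(<-[OH:3][B:1](O)O)[c:5]1c(SC)scc1-c1ccc(F)cc1` Start at the fluorine on the aryl ring. Across that ring sits C2, bonded to boron B1, which carries hydroxyl groups, O3 among them. O3 is bonded to the metal, Pd6.

B: Which phosphine sits on Pd6?

A: The phosphine is biphenylyl di-tert-butylphosphine, bound through P4. The last group on Pd6 is C5, in a thiophene ring, flanked by carbons bearing a methylthio group and a fluorophenyl group. The drawing puts a plus charge on Pd6 and a minus charge on B1.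

B: What happens here is a transmetalation from a bound boronate. Pd6-C2 forms and C2-B1 breaks. C2 already touches Pd6 at the start, though the drawing shows no bond between the two.

A: The source of both energies and geometries is OrbMol v2, a neural network potential. Ahead of that run, a forecaster worked from the drawing.

B: The forecaster saw a ring of Pd6, O3, B1 and C2 already assembled and judged that little reorganization was needed. With O3 staying on the metal, no ligand had to leave first, and the forecaster took the main motion to be the aryl sliding from boron to palladium, which suggested a modest barrier. The fluorine on that aryl was thought to slow its migration slightly, yet the forecaster saw a strong electrostatic push from the cationic palladium and anionic borate as charge separation collapsed. The forecaster also reasoned that the phosphine opposite C2 and the thienyl group at C5 crowded the arriving aryl and opposed a short bond there. For the product, a neutral diaryl palladium holding boric acid through a weak oxygen donor, the forecaster judged that a strong new metal-carbon bond and relieved charge separation outweighed the lost carbon-boron bond, and called the step clearly exothermic. The forecaster pictured the saddle point as fairly central but slightly early, with the forming bond still unfinished and the breaking bond well stretched.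

A: What did the calculation give for the barrier?

B: The scale is gas-phase electronic energy, from the starting minimum, unless noted. The calculation finds an 8.7 kcal/mol barrier in electronic energy and a barrier of 7.4 kcal/mol in free energy at 298 K, low modes treated after Grimme. The barrier is that of one starting conformer. The guess of 10.0 kcal/mol for the barrier in electronic energy turned out 1.3 kcal/mol too high.

A: The end lies 8.9 kcal/mol below the start in electronic energy. On end minus start in electronic energy the forecaster said -14.0 kcal/mol, which is 5.1 kcal/mol too low. In free energy at 298 K, the end minus the start is -10.2 kcal/mol. The calculation adds a return barrier of 17.6 kcal/mol in electronic energy. The potential was built to copy ωB97M-V with def2-TZVPD.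

B: How do the groups sit on the metal at the transition state?

A: At the top of the barrier the four atoms on Pd6 pair off, C2 across from P4 and O3 across from C5. Pd6-C2 is 2.38 Å in the starting form, 2.17 Å at the top of the barrier and 2.03 Å in the final form. For the forming bond at the saddle point the guess was 2.24 Å, 0.07 Å too long. C2-B1 is 1.65 Å in the starting form and 1.91 Å at the top of the barrier. The guess for the breaking bond at the saddle point, 1.88 Å, ended up 0.03 Å too short.

B: And the other atoms around the ring and the metal?

A: Pd6-O3 passes from 2.16 Å in the starting form to 2.17 Å at the top of the barrier. At the top of the barrier Pd6-C5 measures 1.99 Å; it is 1.97 Å in the starting form and 1.98 Å in the final form. In the starting form Pd6-P4 is 2.38 Å, at the top of the barrier 2.43 Å, in the final form 2.54 Å. The angle C2-Pd6-O3 is 68° in the starting form, 75° at the top of the barrier and 81° in the final form. In the starting form the total of the angles between the oxygens at B1 is 329°, at the top of the barrier 338°, in the final form 360°. Only this step of the coupling was computed, starting from the bound boronate.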